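`C[S@@H+:3][Si-:7](c1cc(F)cc(F)c1)c1cc(F)cc(F)c1`

Note to self, start with the drawing: at the sulfur end, S3 carries a methyl group and H3; at the silicon end, Si7 carries two aryl rings, each with two fluorine atoms, both meta to the ring carbon bonded to Si7. The step as drawn: `C[S@@H+:3][Si-:7](c1cc(F)cc(F)c1)c1cc(F)cc(F)c1>>C[S:3][SiH:7](c1cc(F)cc(F)c1)c1cc(F)cc(F)c1`.

As drawn, from left to right, this step is a shift of a hydrogen from sulfur to silicon in the Lewis adduct of a silylene with a single thiol molecule, the second half of the insertion into the S-H bond, computed in the gas phase.

Left side: one molecule, the adduct of methanethiol with the bis(difluorophenyl)silylene. Its formal charges are written out, plus on S3 and minus on Si7, and they cancel to a neutral molecule. S3 has three bonds there, and Si7 has three as well. Right side: one molecule again, a neutral silane whose silicon bears a methylthio group, with no formal charge on any atom. S3 has two bonds there, and Si7 has four. Both sides hold the same atoms, which makes the two drawn molecules isomers.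

Bond bookkeeping is short: one bond forms and one breaks. The Si7-H3 bond is new on the product side. The S3-H3 bond is gone from it. H3 is the atom that changes partner.

One more detail of the drawing: the adduct has a defined configuration marked at S3, where the methyl group, H3 and Si7 are three different substituents. The product has no stereocentre marked, with two bonds at S3 and two identical rings on Si7.

Everything here is at B3LYP-D3(BJ)/def2-SVP in the gas phase, the geometries and harmonic frequencies too; both reaction energies are taken between the reactant and the product, each at its lowest located minimum, the reactant side's energy being taken off the product side's; throughout this class one molecule becomes another; ideal gases, 1 atm for each species, 298.15 K: so the free energies are defined; the entropy term is the step's change of entropy times minus the temperature, and entropy that is lost gives that term a plus sign. This step's reaction energy: -45.8 kcal/mol in electronic energy, -45.5 kcal/mol in free energy; the correction is +0.3 kcal/mol. The entropy term, taken alone, is +0.3 kcal/mol: the number of molecules does not change, so translation stays and most of rotation too. Taking every class together, over 17,607 computed steps in which one molecule becomes another, none larger than 26 non-hydrogen atoms, the corrections centre on a median of +0.1 kcal/mol, with four in five between -1.6 kcal/mol and +3.1 kcal/mol; where no class is known, the rule by the count of molecules adds nothing to the electronic reaction energy; keep a margin of 3.0 kcal/mol. In this one class 141 steps are counted: median correction +1.3 kcal/mol, four fifths of them between +0.5 kcal/mol and +2.2 kcal/mol; this step's own correction lies under that range. The class's rule gives a further step's reaction energy in free energy as its electronic reaction energy plus 1.3 kcal/mol, and its margin is 0.9 kcal/mol (how far that range reaches from its median: at least four in five of the counted steps stay within that margin); what the margin covers is the correction's spread, not the error of a reaction energy; this class's margin exceeds half of its median correction (0.9 kcal/mol against 1.3 kcal/mol): four in five counted steps are corrected the same way, by anything from +0.5 kcal/mol to +2.2 kcal/mol, so the class's rule gives the sign rather than the amount. Worked on this step, the rule by the count of molecules keeps -45.8 kcal/mol; the calculation has -45.5 kcal/mol; the two lie 0.3 kcal/mol apart, inside the count's margin of 3.0 kcal/mol. By the class's rule the estimate is -45.8 kcal/mol plus 1.3 kcal/mol, or -44.5 kcal/mol: a gap of 1.0 kcal/mol to the computed -45.5 kcal/mol, outside that rule's margin of 0.9 kcal/mol; the nearer estimate is the one by the count of molecules.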